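`C=CC[N:9]=[N+:1]=[N-:8].CCOC[C:2]#[CH:6]>>C=CC[n:9]1[n:1][n:8][c:2](COCC)[cH:6]1`

`C=CC[N:9]=[N+:1]=[N-:8].FC(F)(F)OC[C:2]#[CH:6]>>C=CC[n:9]1[n:1][n:8][c:2](COC(F)(F)F)[cH:6]1`

One class holds both reactions shown: taken from left to right as drawn, either one is a 1,3-dipolar cycloaddition of an azide to an alkyne.

Common to the ethoxy member and the trifluoromethoxy member is the azide on the left-hand side, a chain N9, N1, N8 with an allyl group on N9, a positive formal charge on N1 and a negative one on N8. Each left-hand side also holds an alkyne, whose carbon C6 bears hydrogen and whose carbon C2 bears a methylene group. The right-hand side of each reaction is a single molecule, a triazole: a five-membered ring of N9, N1, N8, C2 and C6, drawn with no formal charges. Two bonds are new there, N9-C6 and N8-C2. The triple bond C6-C2 and the double bonds N9-N1 and N1-N8 are gone as drawn, yet each of these three atom pairs stays joined, as a bond of the ring. The one group that is changed hangs on the methylene carbon: ethoxy in the ethoxy member, trifluoromethoxy in the trifluoromethoxy member. Relative to the atoms whose bonds change, that group stands further off on both sides: one methylene carbon separates its oxygen from C2, at the alkyne on the left-hand side and at the ring on the right-hand side.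

Neither the kind of energy nor the medium changes: each number is an electronic reaction energy in the gas phase; structures are not part of the comparison: reactants and products are those optimised at B3LYP-D3(BJ)/def2-SVP for both levels; right-hand side less left-hand side, taken between the separate, relaxed molecules of the two sides: that is either member's reaction energy; a difference of 1.0 kcal/mol or less is too close to call; above that, the lower reaction energy is the more negative or less positive one.

For the reaction energy at B3LYP-D3(BJ)/def2-SVP the calculation returns -76.2 kcal/mol for the ethoxy member and -78.5 kcal/mol for the trifluoromethoxy member; the two differ by 2.3 kcal/mol, with the trifluoromethoxy member the lower.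

At ωB97M-V/def2-TZVP the reaction energy of the ethoxy member is -75.6 kcal/mol and that of the trifluoromethoxy member -78.2 kcal/mol; the trifluoromethoxy member's reaction energy is the lower of the two, by 2.6 kcal/mol.

Run the trifluoromethoxy member's reaction forwards and the ethoxy member's backwards, on paper: the energy of that exchange is the trifluoromethoxy member's reaction energy less the ethoxy member's.

The step from B3LYP-D3(BJ)/def2-SVP to ωB97M-V/def2-TZVP changes the reaction energy of the ethoxy member by +0.6 kcal/mol and that of the trifluoromethoxy member by +0.3 kcal/mol; the difference was -2.3 kcal/mol and becomes -2.6 kcal/mol: a change of 0.3 kcal/mol.

From 504 reactions of this class 697 pairs were formed and counted: by size, reaction energies shift by 0.6 kcal/mol in the median and differences change by 0.4 kcal/mol; eight in ten differences change by no more than 0.8 kcal/mol; a lower member is named at B3LYP-D3(BJ)/def2-SVP in 438 pairs; at ωB97M-V/def2-TZVP that member stays lower in 398, gives way in none, and the call is too close in 40; this pair is one of the pairs counted for the class.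

Looking ahead to the next pair of this class, take the difference as it stands at B3LYP-D3(BJ)/def2-SVP and use that value at ωB97M-V/def2-TZVP: eight pairs out of ten stay within 0.8 kcal/mol; the ranking is kept in 398 of 438 ranked pairs; one reaction energy alone shifts by 0.6 kcal/mol in the median, more than the 0.4 kcal/mol of a difference but short of double; whether either level is right in itself, these counts do not say.

Carried over unchanged, this pair's difference would be off by 0.3 kcal/mol, within the 0.8 kcal/mol allowed; the ranking is the same both times: the trifluoromethoxy member lies lower at B3LYP-D3(BJ)/def2-SVP and at ωB97M-V/def2-TZVP.

How often such an estimate holds was counted on some computed cases of the class; for further cases it may hold less often.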